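Take the molecule as drawn: `Oc1c(O)c(cc(c1)/C=[C:6](\[C:1]#N)[C:4]([NH:7][c:3]1[cH:8]cccc1Cl)=[O:2])[N+](=O)[O-]`. Begin at the ring with two hydroxyl groups and a nitro group, cross the alkene to C6, which holds the cyano group through C1, and step on to the carbonyl carbon C4, which holds O2. From C4 the chain reaches N7, which carries H7 and a chlorinated ring through C3. The moving part is C4-N7. What happens here is a turn around the bond from carbon to nitrogen of an N-aryl amide. The ring on C3 carries its chlorine on the carbon beside C3, with C8 on the other side. The neural network potential OrbMol v2 gave energies and structures. In the starting form H7 stands on the side of O2, and in the final form C3 does.

The forecaster had only the drawing and the motion. The starting form struck the forecaster as the unusual cis amide, crowded enough that the chlorinated ring had to turn away from the alkene and give up its overlap with nitrogen. The final form looked like the ordinary trans amide, with the ring able to lie almost flat, the hydrogen on C8 touching O2, and the chlorine in weak contact with H7, and the forecaster judged it clearly more stable, by a wider margin than a plain anilide gains. The barrier was put down to the lost donation from the nitrogen lone pair into the carbonyl, a cost that the aryl group reduced by sharing that lone pair and the electron-poor acyl group increased somewhat. The forecaster took the climb from the start to be shorter than the climb from the final form, since the start was already strained and twisting released some of that strain. At the transition state the nitrogen was pictured as pyramidal, with C4-N7 losing its partial double character and stretching to an ordinary single bond between an acyl carbon and nitrogen.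

The potential approximates ωB97M-V with def2-TZVPD. C4-N7 goes from 1.37 Å through 1.44 Å at the top of the barrier to 1.37 Å. The forecast of 1.44 Å for the axis at the transition state met the computed value. The total of the bond angles around N7 moves from 360° through about 340° at the top of the barrier to 360°. At the top of the barrier both groups on N7 lean toward O2, one on each face of the carbonyl plane. The dihedral angle O2-C4-N7-H7 moves from about 10° through 70° at the top of the barrier to about 170°. At the top of the barrier the torsion O2-C4-N7-C3 comes to -63°; it is about -160° in the starting form and about -5° in the final form. C6-C4 turns as well on the way. The departure from flat about C6-C4 passes from about 45° in the starting form to about 5° at the top of the barrier and to about 30° in the final form. The group joined through N7-C3 turns as well. In the starting form the tilt about N7-C3, counted from flat, is about 45°, at the top of the barrier about 30°, in the final form about 5°. C4-C6 is 1.51 Å in the starting form, 1.49 Å at the top of the barrier and 1.51 Å in the final form. The zero is the starting minimum, with gas-phase electronic energy. The calculation gives a climb of 9.0 kcal/mol to the saddle point. The path was followed from one starting conformer. The guess of 13.5 kcal/mol for the barrier was 4.5 kcal/mol too high. The step ends 2.4 kcal/mol below its start. The profile also holds 11.4 kcal/mol for the reverse step. For the end minus the start the guess stood at -5.0 kcal/mol, 2.6 kcal/mol too low. Just one of the two ways over the top was calculated.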